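One bond has to break in `C[C@:3]1(c2ccccc2)[CH2:7][CH:1]=[N:5]1>>C/[C:3](c1ccccc1)=[N:5]/[CH:1]=[CH2:7]`: C7-C3. No new connection between two atoms has to be made, so the reactant `C[C@:3]1(c2ccccc2)[CH2:7][CH:1]=[N:5]1` and the product `[CH2:7]=[CH:1]/[N:5]=[C:3](/C)c1ccccc1` are isomers. The reactant carries a four-membered ring with one nitrogen in it. C3 bears a methyl group and a phenyl group and is bonded to C7 and to N5. C7 is a methylene carbon bonded to C1, and C1 carries the double bond to N5. As drawn, C3 is a stereocentre in the reactant. In the product the ring is gone, and an open chain runs from C7 through C1 and N5 to C3, which still holds its methyl and phenyl groups. C7 carries two hydrogens on both sides of the arrow, C1 one. No hydrogen moves between atoms. Other bonds differ as drawn. C7-C1 rises to a double bond. N5-C3 rises to a double bond. C1-N5 drops to a single bond.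

The step drawn here, read from left to right, is a four-electron ring opening of a 1-azetine.

The drawn structures settle the connectivity. What they leave open is the height of the barrier and the place of the transition state on the path. The bond by which the path will be read is C7-C3, the one that breaks. The account of the path needs its terms: what follows is electronic energy at B3LYP-D3(BJ)/def2-SVP in the gas phase wherever nothing else is named, with each barrier counted from the minimum at the reactant end of the path. As for the bonds, by bond order is meant the Wiberg bond order in the IAO basis, by charge the IAO charge.

The atoms to watch are C3 and C7, joined in the ring: at 1% of the stretch of the path in which the bonds change the electronic energy at B3LYP-D3(BJ)/def2-SVP in the gas phase is 10.3 kcal/mol above the minimum at the reactant end of the path, with C7-C3 at 1.74 Å (bond order 0.91). How high is the barrier? The step faces a barrier of 32.9 kcal/mol in electronic energy above the minimum at the reactant end of the path at B3LYP-D3(BJ)/def2-SVP in the gas phase, and beside it stands a barrier of 37.4 kcal/mol in electronic energy above the minimum at the reactant end of the path at ωB97M-V/def2-TZVP//B3LYP-D3(BJ)/def2-SVP in the gas phase. Along the path the bonds change in one stage. How far has the bond change come at the transition state? Judged by how far the bond change has come at the transition state, 49% (under 40% early, over 60% late), the transition state is central; the per cent of the stretch says where it lies on the way, which is another measure. Where on the path does the transition state lie? The transition state comes at 47% of the stretch of the path in which the bonds change. The bond to look at there is C7-C3 again: at 47% of the stretch of the path in which the bonds change the electronic energy at B3LYP-D3(BJ)/def2-SVP in the gas phase is 32.9 kcal/mol above the minimum at the reactant end of the path, with C7-C3 at 2.17 Å (bond order 0.51).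

At 47% of that stretch the path is not yet at its end: the energy there lies 40.9 kcal/mol above the minimum at the product end of the path. The step as a whole carries a -8.0 kcal/mol reaction energy in electronic energy between the minima at the two ends of the path at B3LYP-D3(BJ)/def2-SVP in the gas phase.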